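Both reactions start from the same molecule, `[CH:4]#[N+:9][CH2-:1]`, and each meets an alkene. As drawn, the alkene `C/[CH:7]=[CH:2]/C` has a methyl group on each end of its double bond, on C7 and on C2. In `C/[CH:2]=[CH:7]/Sc1ccccc1` the methyl group on C2 stays, while C7 carries a phenylthio group through its sulfur atom. Two bonds form in each reaction, C4-C7 and C1-C2. The one change sits directly on a reacting atom: C7 bears the group that varies and gains a bond to C4.

What should this change do to the barrier? The forecaster reasoned that two methyl groups would leave the alkene a poor partner for this dipole. It thought that a lone pair on sulfur would push electron density toward C2 and, probably mistakenly, that this would ready that carbon for attack by C1; such a push makes C2 a poorer target for a nucleophile. It reasoned that the orbitals of sulfur and the phenyl ring would accept the charge gathering on C7. The forecaster concluded that the phenylthio alkene would have the lower barrier, and it guessed at the size of the gap as well.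

What follows is electronic energy at ωB97M-V/def2-TZVP on geometries from B3LYP-D3(BJ)/def2-SVP in the gas phase wherever nothing else is named, with each barrier counted from the separated molecules. On the order of the two barriers, the blind forecast that the phenylthio member would have the lower barrier holds: the barrier in electronic energy above the separated molecules at ωB97M-V/def2-TZVP//B3LYP-D3(BJ)/def2-SVP in the gas phase for the methyl member, 10.5 kcal/mol, is higher than that for the phenylthio member, 7.6 kcal/mol. The blind forecast of 2.5 kcal/mol for the gap by which the phenylthio member would lie below the other, both barriers taken in electronic energy above the separated molecules at ωB97M-V/def2-TZVP//B3LYP-D3(BJ)/def2-SVP in the gas phase, came out 0.4 kcal/mol too small, which counts as a hit. In the calculation, the barrier in electronic energy above the separated molecules at ωB97M-V/def2-TZVP//B3LYP-D3(BJ)/def2-SVP in the gas phase of the phenylthio member lies 2.9 kcal/mol below that of the methyl member.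

What do the two transition states look like? By bond order is meant the Wiberg bond order in the IAO basis, by charge the IAO charge, at B3LYP-D3(BJ)/def2-SVP. The transition state is early in both members. The two members are about the same in the mean share of their change in bond order that the two forming bonds have made and the charge on C1, all at the transition state.

How do the two forming bonds stand against each other? C4-C7 is the bond at the changed carbon, and C1-C2 is its partner at the other end of the alkene. At the transition state of the methyl member, C1-C2 and C4-C7 are about equally far along, and at the transition state of the phenylthio member, C1-C2 and C4-C7 are about equally far along. As a measure of how evenly they change, the synchronicity at the transition state of the methyl member, 0.99, is larger than that at the transition state of the phenylthio member, 0.93.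

Where does the charge sit? On C7, the carbon that bears the change, the charge on C7 at the transition state of the phenylthio member, -0.27 e, is more negative than that at the transition state of the methyl member, -0.13 e. For the other two reacting carbons, the phenylthio member shows C4 with a charge of -0.10 e at the transition state of the phenylthio member and C2 with a charge of -0.14 e. The methyl member shows C4 with a charge of -0.12 e at the transition state of the methyl member and C2 with a charge of -0.16 e.

Where does the step end? Each reaction closes a ring made of C1, C2, C4, C7 and N9. For these finished rings, the reaction energy in electronic energy between the separate, relaxed molecules of the two sides at ωB97M-V/def2-TZVP//B3LYP-D3(BJ)/def2-SVP in the gas phase for the phenylthio member, -76.2 kcal/mol, is lower than that for the methyl member, -74.9 kcal/mol.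

How far do the barriers hang on the method? The barrier in electronic energy above the separated molecules at B3LYP-D3(BJ)/def2-SVP in the gas phase for the phenylthio member, 5.0 kcal/mol, is lower than that for the methyl member, 7.9 kcal/mol.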